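How high is the barrier of this one step, and where does the energy land?

The step as drawn: `O=C(c1[nH]cc(N(C[CH:2]=[CH2:7])C(c2ccccn2)=O)[c:1]1)NCC(O)=O>>O=C(O)CNC(=O)c1[nH]cc2[c:1]1[CH2:7][CH:2]CN2C(c1ccccn1)=O`

In kind, the step is a closure of a six-membered ring by an aryl radical onto an allyl group.

Reading the drawing: C1 is a carbon of the pyrrole ring and carries the unpaired electron. One of its ring neighbours bears the amide nitrogen that holds the allyl group and a pyridyl carbonyl group. The other ring neighbour bears the amide whose side chain carries the carboxylic acid. C7 is the terminal carbon of the allyl double bond, and C2 is its internal carbon. One new bond is drawn, C7-C1. Nothing breaks as drawn, but C7-C2 falls to a single bond, and in the product the unpaired electron sits on C2.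

So there are two bonds to watch. How close must C7 come to C1 at the transition state? Has the double bond stretched much there?

The drawn double bond appears as C7-C2 at 1.32 Å in the path's first minimum. The saddle point answers both questions, with a C7-C1 length of 2.37 Å in the transition state and C7-C2 at 1.34 Å at the transition state. Set beside these are C7-C1 at 1.50 Å in the path's last minimum and C7-C2 at 1.49 Å at the path's product end.

Now the energies. For these, gas-phase free energy (low modes after Grimme, 1 atm and 298 K) is meant, counted from the minimum on the reactant side. The origin of the structures and energies is OrbMol v2, a neural network potential.

How high is the climb? The ring closure costs a 4.6 kcal/mol barrier. A single initial conformer stands behind the barrier.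

And the balance of the step? It comes out as a -41.3 kcal/mol reaction energy from one end of the path to the other. The potential imitates ωB97M-V in def2-TZVPD.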